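At the reactant end of the path stand two separate molecules, the nitrile sulfide `C#[N+][S-]` and the imine `C=NC`. The labelled step is `[CH:1]#[N+:4][S-:8].C[N:3]=[CH2:9]>>C[N:3]1[CH:1]=[N:4][S:8][CH2:9]1`. The step drawn here, read from left to right, is a 1,3-dipolar cycloaddition of a nitrile sulfide to an imine. In the nitrile sulfide, a chain of three atoms runs from the terminal carbon C1, which carries one hydrogen, through N4 to S8. C1 and N4 are joined by a triple bond as drawn, N4 carries the formal positive charge and S8 carries the formal negative charge. In the imine, N3 bears the methyl group and is joined by a double bond to the methylene carbon C9, which carries two hydrogens. The drawing pairs the two ends of the chain with the two ends of that double bond: C1 meets N3, and S8 meets C9. Two bonds form, C1-N3 and S8-C9. N3-C9 drops to a single bond. C1-N4 is drawn as a triple bond on the left and as a double bond on the right. The formal charges are absent from the right-hand side, where N4 is joined to S8 by a single bond and S8 is joined to C9 by another. The product `C[N:3]1[CH:1]=[N:4][S:8][CH2:9]1` is a five-membered ring. Read around that ring, the atoms run N3, C1, N4, S8, C9 and back to N3, and the methyl group stands on N3.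

Unless something else is named, an energy here is an electronic energy at B3LYP-D3(BJ)/def2-SVP in the gas phase, and a barrier is counted from the complex of the two partners. Bond orders are Wiberg bond orders in the IAO basis. The atoms to look at are C1 with N3 and S8 with C9, the two pairs that make up the new bonds. In the calculation, 2% into the stretch of the path in which the bonds change, the electronic energy at B3LYP-D3(BJ)/def2-SVP in the gas phase stands at 2.7 kcal/mol above the complex of the two partners; C1-N3 is 2.49 Å long (bond order 0.07), S8-C9 is 3.06 Å long (0.07).

How high is the barrier that the complex of the two partners has to cross? The computed path has a barrier of 5.9 kcal/mol in electronic energy above the complex of the two partners at B3LYP-D3(BJ)/def2-SVP in the gas phase. Beside it stands a barrier of 8.9 kcal/mol in electronic energy above the complex of the two partners at ωB97M-V/def2-TZVP//B3LYP-D3(BJ)/def2-SVP in the gas phase.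

Where on the path does the transition state lie? The transition state lies at 23% of the stretch of the path in which the bonds change. Judged by how far the bond changes have come, the transition state is early. The path has a single stage.

How long are C1-N3 and S8-C9, and what are their bond orders, at the close of that stretch? 100% into the stretch of the path in which the bonds change, the electronic energy at B3LYP-D3(BJ)/def2-SVP in the gas phase stands at 34.4 kcal/mol below the complex of the two partners; C1-N3 is 1.41 Å long (bond order 1.08), S8-C9 is 1.88 Å long (0.94). At 100% of that stretch the path is not yet at its end: the energy there lies 6.3 kcal/mol above the minimum at the product end of the path. The calculation gives a reaction energy in electronic energy between the minima at the two ends of the path at B3LYP-D3(BJ)/def2-SVP in the gas phase that comes to -40.7 kcal/mol.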